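Any answer starts with the neighbours of the moving bond, and the drawing supplies them.

`COc1cc[c:4]([F:1])[c:3](-[c:9]2[c:5](C(C)(C)[CH3:7])cc(COc3cccc([C@@H](CC(=O)O)C(F)(F)F)c3)c[cH:8]2)[cH:2]1`

The moving bond is C9-C3, which joins both benzene rings. A methoxy group sits on the ring holding C4, and a benzyl ether chain ending in a carboxylic acid sits on the ring holding C9. Next to the axis, C8 bears a hydrogen, C5 bears a branched alkyl carbon, C2 bears a hydrogen and C4 bears a fluorine. The motion is a biaryl-type turn through the plane. Going through the plane brings C5 past C2 and C8 past C4. The other way through the plane, with C5 facing C4, was not computed.

Before any calculation, the forecaster reasoned that each ring has one substituted and one open position beside the axis, and that this pass uses the easier pairing, with the bulky tert-butyl group meeting a small hydrogen. At the start it pictured the tert-butyl group forcing the rings toward perpendicular, with conjugation across the bond too weak to resist and the fluorine side leaving enough room to stop slightly short of a right angle. It placed most of the barrier in the contact between the tert-butyl group and the hydrogen on C2, where one methyl must lie in the ring plane or straddle the approaching hydrogen. It then argued that the structure can relieve this strain by widening angles at C5 and C9, bending the tert-butyl group away and puckering both rings, which keeps the cost well below what a rigid geometry would imply. The contact of fluorine with the hydrogen on C8 seemed to add only a modest penalty, partly offset by a weak electrostatic attraction, and regained conjugation seemed to help a little. The methoxy group and the distant benzyl ether chain seemed hardly to matter. On these grounds it committed to a single figure for the barrier.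

All of this is for the gas phase, in electronic energy, with barriers taken from the minimum where the turn starts.

In place of DFT stands OrbMol v2, a neural network potential whose teacher was ωB97M-V/def2-TZVPD; only one starting conformer was followed.

This turn carries a barrier of 20.2 kcal/mol. For the barrier the guess was 16.5 kcal/mol, 3.7 kcal/mol too low. 0.3 kcal/mol parts the two ends, which count as level.

How do the rings stand along the path? The angle between the two ring planes reads 1° at the top, against about 85° at the outset and about 85° at the finish. For the twist at the start the guess was 84°, about 1° too narrow. At the top the dihedral angle C5-C9-C3-C4 comes to 179°.

Which contacts mark the passage? H7···H2 at 1.95 Å is the closest contact on its side at the top. H8···F1 closes to 1.86 Å at the top.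

What happens at the moving bond itself? C9-C3 is 1.49 Å at the outset, 1.52 Å at the top and 1.49 Å at the finish. At the outset the angle C9-C3-C4 is 121°, at the top 125°, at the finish 121°.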